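Exam question: trace the reaction of the alkyne and the borane below along its path, from the reactant end onward, and state where the transition state lies and how high it stands.

At the reactant end stand the two partners as drawn, and the reaction is `C[Si](C)(C)[C:3]#[CH:2].C[BH:9]C>>C[Si](C)(C)/[CH:3]=[CH:2]/[B:9](C)C`. As drawn, from left to right, this step is a hydroboration of an alkyne by a free monomeric borane, boron and hydrogen adding to one side over four centres.

On the left are two molecules. The alkyne is a chain of two carbons joined by a triple bond: C3 carries a silicon atom with three methyl groups, and C2 carries one hydrogen. The borane has B9 at its centre, with two methyl groups and H9 attached. On the right is one molecule. In it B9 is bonded to C2, the former H9 is bonded to C3, and the two carbons are joined by a double bond. The silicon group stays on C3, and the two methyl groups stay on B9.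

Setting the two sides against each other gives the list of changes. C2-B9 forms. C3-H9 forms. B9-H9 breaks. C2-C3 is drawn triple on the left and double on the right. Boron goes to the carbon that bears a hydrogen from the start, and H9 goes to the carbon that bears silicon.

Two answers are wanted from the calculation: a position and a height. What follows is electronic energy at B3LYP-D3(BJ)/def2-SVP in the gas phase, with each barrier counted from the complex of the two partners, wherever nothing else is named. Charges are IAO charges and bond orders are Wiberg bond orders in the IAO basis.

The atoms to watch along the path are C2, C3, B9 and H9. The point at 25% of the stretch of the path in which the bonds change has an electronic energy at B3LYP-D3(BJ)/def2-SVP in the gas phase of 5.4 kcal/mol above the complex of the two partners, with 1.79 Å for C2-B9 (bond order 0.52), 2.00 Å for C3-H9 (0.08), 1.24 Å for B9-H9 (0.81).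

Now the central matter: where does the transition state lie? The transition state comes at 31% of the stretch of the path in which the bonds change. Judged by how far the bond changes have come at the transition state, 33% on average (under 40% early, over 60% late), the transition state is early; the per cent of the stretch says where it lies on the way, which is another measure.

What do C2-B9, C3-H9 and B9-H9 look like at that place? The point at 31% of the stretch of the path in which the bonds change has an electronic energy at B3LYP-D3(BJ)/def2-SVP in the gas phase of 6.0 kcal/mol above the complex of the two partners, with 1.72 Å for C2-B9 (bond order 0.63), 1.81 Å for C3-H9 (0.16), 1.26 Å for B9-H9 (0.72).

How high does the transition state stand? The climb comes out as a barrier of 6.0 kcal/mol at B3LYP-D3(BJ)/def2-SVP in the gas phase, in electronic energy, above the complex of the two partners. Beside it the calculation gives a barrier of 7.3 kcal/mol at ωB97M-V/def2-TZVP//B3LYP-D3(BJ)/def2-SVP in the gas phase, in electronic energy, above the complex of the two partners.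

The path has a single stage. Then the pair to look at is B9 and H9, the atoms of the bond that breaks. The point at 100% of the stretch of the path in which the bonds change has an electronic energy at B3LYP-D3(BJ)/def2-SVP in the gas phase of 24.9 kcal/mol below the complex of the two partners, with 1.57 Å for C2-B9 (bond order 0.98), 1.12 Å for C3-H9 (0.90), 2.16 Å for B9-H9 (0.04).

From the point at 100% of that stretch the energy has 15.1 kcal/mol yet to fall to the minimum at the product end of the path. The whole step comes to a reaction energy of -40.0 kcal/mol at B3LYP-D3(BJ)/def2-SVP in the gas phase, in electronic energy, between the minima at the two ends of the path.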